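Which groups sit on the reacting atoms? Read them off the drawing: `C[C:7](C)=[C:3]=O.c1csc([C:4]#[CH:1])c1>>C[C:7]1(C)[C:3](=O)[C:4](c2cccs2)=[CH:1]1`. As drawn, from left to right, this step is a [2+2] cycloaddition of a ketene with an alkyne to a cyclobutenone.

On the left stand two molecules. The ketene is dimethylketene: C7 is the carbon with the two methyl groups, and C3, the central carbon of the cumulated chain, is the one that bears the oxygen. And the second molecule? It is ethynylthiophene, a terminal alkyne whose two triply bonded carbons are C4 and C1. Which end carries what? C4 carries the thiophene ring, joined through a ring carbon next to sulfur, and C1 carries a hydrogen.

On the right stands one molecule, a cyclobutenone, with a four-membered ring.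

Which bonds are new on the product side? You find two. C7-C1 joins the ketene carbon with the methyl groups to the alkyne end with the hydrogen, and C3-C4 joins the ketene carbon with the oxygen to the alkyne end with the thiophene ring. What becomes of the bonds that were multiple on the left? C7-C3 drops to a single bond, and C4-C1 drops to a double bond. Now look at C7: on the left it has a double bond, and on the right it has four single bonds.

The geometries, the harmonic frequencies and the energies all come from one level, B3LYP-D3(BJ)/def2-SVP in the gas phase; each reaction energy is the difference between the separate, relaxed molecules of the two sides: what the product side has, less what the reactant side has; throughout this class two molecules become one. This step's reaction energy: -47.6 kcal/mol in electronic energy, -43.8 kcal/mol with zero-point energy; the correction is +3.8 kcal/mol. Every vibration keeps some energy even at absolute zero, its zero-point energy; where two molecules join, part of their translation and rotation turns into new vibrations, which add to the product side's zero-point energy. Class aside, over 22,029 computed steps in which two molecules become one, none larger than 28 non-hydrogen atoms, the median of the corrections is +4.5 kcal/mol and four in five fall between +3.4 kcal/mol and +5.6 kcal/mol; a step of an unknown class can go by this: add 4.5 kcal/mol to its electronic reaction energy, give or take 1.1 kcal/mol. That margin comes from the classes counted, most of them cycloadditions, and holds less often outside them. Narrowed to this class (76 counted steps) the median correction is +4.0 kcal/mol and four in five fall between +3.5 kcal/mol and +5.2 kcal/mol; the step told here stands inside that range. With the class known, add 4.0 kcal/mol to a further step's electronic reaction energy to get the one with zero-point energy, with a margin of 1.2 kcal/mol, as far as that range reaches from the median; it is the correction's spread that the margin measures: how accurate the reaction energy is at this level is another matter. Worked on this step, the rule by the count of molecules gives -43.1 kcal/mol; computed: -43.8 kcal/mol; 0.7 kcal/mol apart, inside the count's margin of 1.1 kcal/mol. With the class's median instead, -47.6 kcal/mol plus 4.0 kcal/mol makes -43.6 kcal/mol, 0.2 kcal/mol away from the computed -43.8 kcal/mol, inside the class's margin of 1.2 kcal/mol; the nearer estimate is the class's.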